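In `O=[C:5]=[CH:6]Br`, C6 carries a bromine atom and one hydrogen and is doubly bonded to C5, which is doubly bonded to its own oxygen. In `COC(=O)OC[CH:1]=[O:2]`, the aldehyde carbon C1 carries one hydrogen and a methylene group, and that methylene leads through an oxygen to a methyl carbonate group; O2 is the aldehyde oxygen. C6-C1 forms and C5-O2 forms, while C6-C5 and C1-O2 each drop to a single bond. The product holds a four-membered ring of three carbons and one oxygen.

How high should the climb be? The forecaster reasoned that the bromine on C6 would make the ketene more electrophilic and would lower the barrier. It reasoned that the carbonate-bearing methylene would slightly reduce the nucleophilicity of O2 and would raise the barrier a little. The forecaster expected the two effects to roughly cancel, leaving a barrier typical of an uncatalysed ketene-carbonyl cycloaddition.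

How much energy should the reaction release? The forecaster reasoned that two pi bonds would be traded for two sigma bonds. It expected the four-membered ring and the loss of the cumulene to offset part of that gain, and it judged that the reaction would be clearly downhill but not strongly so.

Now the calculation. What follows is electronic energy at ωB97M-V/def2-TZVP on geometries from B3LYP-D3(BJ)/def2-SVP in the gas phase wherever nothing else is named, with each barrier counted from the separated molecules. The calculation finds a barrier of 17.7 kcal/mol in electronic energy above the separated molecules at ωB97M-V/def2-TZVP//B3LYP-D3(BJ)/def2-SVP in the gas phase. The blind forecast of 28.0 kcal/mol for the barrier in electronic energy above the separated molecules at ωB97M-V/def2-TZVP//B3LYP-D3(BJ)/def2-SVP in the gas phase lies 10.3 kcal/mol over the calculated value. The overall change in energy is a reaction energy in electronic energy between the separate, relaxed molecules of the two sides at ωB97M-V/def2-TZVP//B3LYP-D3(BJ)/def2-SVP in the gas phase that comes to -37.9 kcal/mol. The blind forecast of -24.0 kcal/mol for the reaction energy in electronic energy between the separate, relaxed molecules of the two sides at ωB97M-V/def2-TZVP//B3LYP-D3(BJ)/def2-SVP in the gas phase lies 13.9 kcal/mol over the calculated value.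

What happens to the barrier when the kind of energy changes? With vibrational terms at their simplest, the saddle point stands at a barrier of 19.3 kcal/mol in electronic energy with zero-point energy above the separated molecules at ωB97M-V/def2-TZVP//B3LYP-D3(BJ)/def2-SVP in the gas phase. The next kind gives a barrier of 18.7 kcal/mol in enthalpy above the separated molecules at ωB97M-V/def2-TZVP//B3LYP-D3(BJ)/def2-SVP in the gas phase. The step to free energy brings a barrier of 32.0 kcal/mol in free energy (harmonic, 1 atm) above the separated molecules at ωB97M-V/def2-TZVP//B3LYP-D3(BJ)/def2-SVP in the gas phase. A separate treatment of the low modes gives a barrier of 33.0 kcal/mol in free energy (low modes after Grimme, 1 atm) above the separated molecules at ωB97M-V/def2-TZVP//B3LYP-D3(BJ)/def2-SVP in the gas phase.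

Which reference state applies? The standard state of a free energy for dissolved species is a chosen reference concentration of each species, where a gas-phase value refers to a chosen reference pressure. On that footing the harmonic treatment gives a barrier of 30.1 kcal/mol in free energy (harmonic, 1 M) above the separated molecules at ωB97M-V/def2-TZVP//B3LYP-D3(BJ)/def2-SVP in the gas phase. The low-mode treatment gives a barrier of 31.1 kcal/mol in free energy (low modes after Grimme, 1 M) above the separated molecules at ωB97M-V/def2-TZVP//B3LYP-D3(BJ)/def2-SVP in the gas phase.

What do other levels of theory give on the same geometries? On the geometries optimised at B3LYP-D3(BJ)/def2-SVP, the saddle point's and those of the minima on both sides, the barrier in electronic energy above the separated molecules in the gas phase comes to 13.2 kcal/mol at B3LYP-D3(BJ)/def2-SVP, 15.7 kcal/mol at B3LYP-D3(BJ)/def2-TZVP, 15.9 kcal/mol at M06-2X/6-31G(d), 17.8 kcal/mol at ωB97X-D/def2-SVP and 17.7 kcal/mol at ωB97M-V/def2-TZVP. Each can be set against the geometry's own level. Staying with the same functional, in electronic energy in the gas phase, the change from B3LYP-D3(BJ)/def2-SVP to B3LYP-D3(BJ)/def2-TZVP//B3LYP-D3(BJ)/def2-SVP raises the barrier, counted from the separated molecules, by 2.5 kcal/mol. With another functional, in electronic energy in the gas phase, the change from B3LYP-D3(BJ)/def2-SVP to M06-2X/6-31G(d)//B3LYP-D3(BJ)/def2-SVP raises the barrier, counted from the separated molecules, by 2.7 kcal/mol. Likewise, in electronic energy in the gas phase, the change from B3LYP-D3(BJ)/def2-SVP to ωB97X-D/def2-SVP//B3LYP-D3(BJ)/def2-SVP raises the barrier, counted from the separated molecules, by 4.6 kcal/mol.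

One last question remains. To begin with, going from the gas phase to a conductor-like polarizable continuum model of toluene at B3LYP-D3(BJ)/def2-SVP, in electronic energy, raises the barrier, counted from the separated molecules, by 1.5 kcal/mol. With the second model, going from the gas phase to the SMD (solvation model based on density) continuum model of toluene at B3LYP-D3(BJ)/def2-SVP, in electronic energy, raises the barrier, counted from the separated molecules, by 1.1 kcal/mol. Next, going from the gas phase to a conductor-like polarizable continuum model of acetonitrile at B3LYP-D3(BJ)/def2-SVP, in electronic energy, raises the barrier, counted from the separated molecules, by 2.8 kcal/mol. Finally, going from the gas phase to the SMD (solvation model based on density) continuum model of acetonitrile at B3LYP-D3(BJ)/def2-SVP, in electronic energy, raises the barrier, counted from the separated molecules, by 2.0 kcal/mol.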